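I read the groups off the drawing: `COC(=O)[C:5]1=[CH:1][C@@H:2]2C[C@@](C)(F)[C@H:7]1[O:4][C:9]2=O>>COC(=O)[C:5]1=[CH:7][C@](C)(F)C[CH:2]=[CH:1]1.O=[C:9]=[O:4]`. C5 carries the ester group and is double-bonded to C1. C7 carries the ring oxygen O4. The next carbon along from C7 bears the fluorine and the methyl group. C2 carries the lactone carbonyl carbon C9 and a methylene group. Two bonds break: C2-C9 and C7-O4. C2-C1 rises to a double bond. C5-C7 rises to a double bond. C1-C5 drops to a single bond. O4-C9 rises to a double bond.

As drawn, from left to right, this step is a retro-Diels-Alder loss of carbon dioxide from the bicyclic adduct of a 2-pyrone and an alkene.

What would one expect from this? The forecaster pictured a single cyclic transition state with no intermediate, so the step should run in one stage. The forecaster judged the carbon-oxygen bond to be the weaker of the two. Stretching C7-O4 should put partial negative charge on O4. Positive character at C7 would be shared through C5 and C1; the forecaster mistakenly had the ester group taking part, but that group sits on the middle carbon of the allyl unit, and the charge falls on the ends, C7 and C1. The fluorinated carbon next to C7 should disfavour too much cation build-up. The forecaster concluded that C7-O4 would be the more advanced bond at the transition state; C2-C9 would lag. Carbon dioxide should be a very stable fragment to lose, and the diene should be conjugated with the ester group. The forecaster inferred a large driving force and a transition state in the centre of the path. The forecaster argued that two strong single bonds would have to be largely broken before the new double bonds were complete. It guessed its figure for the barrier from that.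

Now I walk the path. The level is B3LYP-D3(BJ)/def2-SVP in the gas phase and the energies are given in electronic energy, unless something else is named; a barrier is counted from the minimum at the reactant end of the path. Bond orders are Wiberg bond orders in the IAO basis. As for the shape of the path, the blind forecast that the path would run in one stage holds: the path runs in one stage.

Where does the transition state lie? The transition state lies at 51% of the stretch of the path in which the bonds change. I watch C2-C9 and C7-O4 here: at 51% of the stretch of the path in which the bonds change the electronic energy at B3LYP-D3(BJ)/def2-SVP in the gas phase is 33.0 kcal/mol above the minimum at the reactant end of the path, with C2-C9 at 1.86 Å (bond order 0.52), C7-O4 at 2.10 Å (0.31). At the transition state, C7-O4 is further along than C2-C9.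

How far have the bond changes come at the transition state? The blind forecast that the transition state would be central holds: judged by how far the bond changes have come at the transition state, 55% on average (under 40% early, over 60% late), the transition state is central; the per cent of the stretch says where it lies on the way, which is another measure.

Do C7-O4 and C2-C9 change together or one after the other? The blind forecast that C7-O4 would change before C2-C9 along the path has the numbers leaning in its favour: they put C7-O4 ahead, though not by enough on every measure for a firm call. C7-O4 reaches half of its change at 40% of the stretch of the path in which the bonds change, and C2-C9 reaches half of its change at 54% of that stretch.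

Now the height of the climb. The calculation gives a barrier in electronic energy above the minimum at the reactant end of the path at ωB97M-V/def2-TZVP//B3LYP-D3(BJ)/def2-SVP in the gas phase that comes to 39.3 kcal/mol. Beside it stands a barrier in electronic energy above the minimum at the reactant end of the path at B3LYP-D3(BJ)/def2-SVP in the gas phase that comes to 33.0 kcal/mol. The blind forecast of 30.0 kcal/mol for the barrier in electronic energy above the minimum at the reactant end of the path at B3LYP-D3(BJ)/def2-SVP in the gas phase was 3.0 kcal/mol too low.

I move on and look at C2-C9 and C7-O4 again: at 98% of the stretch of the path in which the bonds change the electronic energy at B3LYP-D3(BJ)/def2-SVP in the gas phase is 12.7 kcal/mol above the minimum at the reactant end of the path, with C2-C9 at 2.42 Å (bond order 0.07), C7-O4 at 2.38 Å (0.03).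

At 98% of that stretch the path is not yet at its end: the energy there lies 21.8 kcal/mol above the minimum at the product end of the path. The step comes with a -9.1 kcal/mol reaction energy in electronic energy between the minima at the two ends of the path at B3LYP-D3(BJ)/def2-SVP in the gas phase.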